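On seeing the structures, the forecaster pictured a four-center exchange: the double bond of propene would insert into the bond between the vinyl carbon and the nitrogen of the vinylhydrazine. Partner A is `C=[CH:5][NH:6]N`, which bears C5 and N6, and partner B is `[CH2:1]=[CH:4]C`, which bears C1 and C4. In partner B, C1 is the terminal carbon of the double bond and C4 carries the methyl group. In partner A, C5 is the inner carbon of the vinyl group and N6 is the nitrogen bonded to it, with a further nitrogen on N6. Two bonds form, C1-C5 and C4-N6, and one breaks, N6-C5. The vinyl group of partner A keeps its double bond, and in the product C1 is a methylene group between that vinyl group and C4, which now bears N6.

The forecaster reasoned that a concerted process through four centers would be orbitally disfavored. It reasoned that the bond to be broken would be a strong single bond from a vinylic carbon to nitrogen. The methyl group on C4 might stabilize positive character there, and the amino group on N6 might make that nitrogen more nucleophilic, but the forecaster judged both effects small. The barrier should therefore lie in the range of forbidden cycloadditions and metatheses, toward the top of that range. The forecaster expected C1-C5 to be still long at the transition state, because joining these two carbons should be the most demanding part of the step. It reasoned that N6-C5 should already be substantially stretched, because the insertion would require N6 to depart from C5 for C4. The forecaster concluded that the transition state would be central, with bond breaking well along and bond forming around midway.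

As a convention, unless something else is named, an energy here is an electronic energy at ωB97M-V/def2-TZVP on geometries from B3LYP-D3(BJ)/def2-SVP in the gas phase, and a barrier is counted from the complex of the two partners. Charges are IAO charges and bond orders are Wiberg bond orders in the IAO basis, at B3LYP-D3(BJ)/def2-SVP. The calculation gives a 59.9 kcal/mol barrier in electronic energy above the complex of the two partners at ωB97M-V/def2-TZVP//B3LYP-D3(BJ)/def2-SVP in the gas phase. The blind forecast of 58.0 kcal/mol for the barrier in electronic energy above the complex of the two partners at ωB97M-V/def2-TZVP//B3LYP-D3(BJ)/def2-SVP in the gas phase was 1.9 kcal/mol too low, which counts as a hit. For the step as a whole there is a -18.4 kcal/mol reaction energy in electronic energy between the minima at the two ends of the path at ωB97M-V/def2-TZVP//B3LYP-D3(BJ)/def2-SVP in the gas phase. The saddle point has a single imaginary frequency of 328i cm-1, and the path has a single stage.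

For the forming carbon-carbon bond, the path ends with C1-C5 at 1.50 Å at the product end of the path, and the optimised saddle point has C1-C5 at 2.28 Å at the transition state. The forecast of 2.15 Å for C1-C5 was 0.13 Å too short, which counts as a hit. For the bond that breaks, the path starts from N6-C5 at 1.39 Å at the reactant end of the path, and the saddle point has N6-C5 at 1.48 Å at the transition state. The forecast of 1.95 Å for N6-C5 was 0.47 Å too long. The forming carbon-nitrogen bond appears with C4-N6 at 1.62 Å, and the path ends with C4-N6 at 1.46 Å at the product end of the path. In the motion across the saddle point, of the stretching of the three forming and breaking bonds in the imaginary mode, C1-C5 makes up 64%; of the stretching of the three forming and breaking bonds in the imaginary mode, C4-N6 makes up 35%; of the stretching of the three forming and breaking bonds in the imaginary mode, N6-C5 makes up 1%.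

The frontier orbitals of the two partners come next. Partner A brings the HOMO of partner A at -5.5 eV at B3LYP-D3(BJ)/def2-SVP and the LUMO of partner A at 0.8 eV at B3LYP-D3(BJ)/def2-SVP. Partner B brings the HOMO of partner B at -7.0 eV at B3LYP-D3(BJ)/def2-SVP and the LUMO of partner B at 0.4 eV at B3LYP-D3(BJ)/def2-SVP. Across the two pairings, the gap from the HOMO of partner B to the LUMO of partner A at B3LYP-D3(BJ)/def2-SVP, 7.8 eV, is larger than the gap from the HOMO of partner A to the LUMO of partner B at B3LYP-D3(BJ)/def2-SVP, 6.0 eV. Partner A has given up 0.19 e of charge at the transition state, and partner B has taken up 0.19 e of charge at the transition state.

The structure carries a bond order of 0.33 for C1-C5 at the transition state, a bond order of 0.73 for C4-N6 and a bond order of 0.92 for N6-C5. The propene bond C4-C1 stands with a bond order of 1.15 for C4-C1. C1-C5 has made 32% of its change in bond order; C4-N6 has made 73% of its change in bond order; N6-C5 has made 20% of its change in bond order. As for the sequence, along the path C4-N6 changes before C1-C5, and along the path C1-C5 changes before N6-C5. The three bonds show a synchronicity of 0.63 at the transition state, and the three forming and breaking bonds have made 42% of their change in bond order on average at the transition state. The blind forecast that the transition state would be central holds: this is a central transition state.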